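`COC[N:4]=[N+:5]=[N-:2].C[C:8](C(=O)C(F)(F)F)=[CH2:1]`

Two new bonds, N4-C1 and N2-C8, have to be made in `COC[N:4]=[N+:5]=[N-:2].C[C:8](C(=O)C(F)(F)F)=[CH2:1]>>COC[N:4]1[N:5]=[N:2][C@:8](C)(C(=O)C(F)(F)F)[CH2:1]1`: what are the molecules on each side, and what else changes between the labelled atoms?

As drawn, from left to right, this step is a 1,3-dipolar cycloaddition of an azide to an alkene.

Let us take the left side one molecule at a time. The azide is `COC[N:4]=[N+:5]=[N-:2]`, methoxymethyl azide, a chain of three nitrogens in the order N4, N5, N2. N4 carries the methoxymethyl group, N5 is drawn with a formal positive charge and N2, the end of the chain, with a formal negative charge. The alkene is `[CH2:1]=[C:8](C)C(=O)C(F)(F)F`, and its double bond joins C1, a methylene end with two hydrogens, to C8, which has no hydrogen. C8 bears a methyl group and a trifluoroacetyl group.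

The right side holds one molecule, `COC[N:4]1[CH2:1][C@@:8](C)(C(=O)C(F)(F)F)[N:2]=[N:5]1`, with a ring of five atoms: N4, N5, N2, C8 and C1. Read the labels with care here. N4, the nitrogen with the methoxymethyl group, is bonded to the methylene carbon C1, while N2, the nitrogen with no group on it, is bonded to C8, the carbon with the methyl and trifluoroacetyl groups.

No bond is lost outright. C1-C8 drops to a single bond, and N4-N5 drops to a single bond. The one double bond of the ring, as drawn, lies between N5 and N2, and the formal charges of the azide are gone. In the product C8 is drawn as a stereocentre.

Throughout this class two molecules become one; the geometries, the harmonic frequencies and the energies all come from one level, B3LYP-D3(BJ)/def2-SVP in the gas phase; each reaction energy is the difference between the separate, relaxed molecules of the two sides: what the product side has, less what the reactant side has.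

The correction of this step is +3.8 kcal/mol: its reaction energy is -26.4 kcal/mol in electronic energy and -22.6 kcal/mol with zero-point energy.

The correction is a change in zero-point energy, the energy that every vibration keeps even at absolute zero: where two molecules join, part of their translation and rotation turns into new vibrations, which add to the product side's zero-point energy.

Class aside, over 22,029 computed steps in which two molecules become one, none larger than 28 non-hydrogen atoms, the corrections centre on a median of +4.5 kcal/mol, with four in five between +3.4 kcal/mol and +5.6 kcal/mol; so a step of no known class is estimated by its electronic reaction energy plus 4.5 kcal/mol, with 1.1 kcal/mol as the margin. That count is mostly of cycloadditions, though, and a whole class of any kind can lie outside its margin.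

Among 636 counted steps of this class the median correction is +4.0 kcal/mol; +3.6 kcal/mol to +4.5 kcal/mol holds four in five; the step told here stands inside that range.

For a further step of the class: add 4.0 kcal/mol to its electronic reaction energy to obtain the one with zero-point energy; margin 0.5 kcal/mol, as far as that range reaches from the median; neither margin says how accurate a reaction energy is at this level: each measures the spread of the correction.

Worked on this step, the rule by the count of molecules gives -21.9 kcal/mol; computed: -22.6 kcal/mol; 0.7 kcal/mol apart, inside the count's margin of 1.1 kcal/mol.

The class's rule yields -26.4 kcal/mol plus 4.0 kcal/mol, that is -22.4 kcal/mol, and leaves 0.2 kcal/mol to the computed -22.6 kcal/mol: inside the class's margin of 0.5 kcal/mol; on this step the class's rule is the closer of the two.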